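Look at the drawing before anything else. In furan, `o1[cH:5][cH:9][cH:7][cH:2]1`, the ring oxygen is bonded to C2 and to C5, and these two carbons are the ends of the ring that react. Both carry only a hydrogen, so on the ring side the two reacting ends look alike apart from their labels. C7 and C9 carry one hydrogen each and complete the five-membered ring. The partner, `C[C:4](C=O)=[CH2:6]`, has its double bond between C4 and C6. C4 bears two groups, a methyl group and the aldehyde group, while C6 is a plain methylene end.

Reading across the arrow, two bonds form, C5-C6 and C2-C4, and a six-membered ring closes. The oxygen stays bonded to C2 and C5 and ends up as a bridge across that ring. C6-C4 drops to a single bond, C9-C7 rises to a double bond, and C5-C9 and C7-C2 each drop to a single bond.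

The bonds are the same on both paths, and the paths go by two names. The endo path is `o1[cH:5][cH:9][cH:7][cH:2]1.C[C:4](C=O)=[CH2:6]>>C[C@@:4]1(C=O)[C@H:2]2O[C@H:5]([CH:9]=[CH:7]2)[CH2:6]1`, and the exo path is `o1[cH:5][cH:9][cH:7][cH:2]1.C[C:4](C=O)=[CH2:6]>>C[C@@:4]1(C=O)[C@@H:2]2O[C@@H:5]([CH:9]=[CH:7]2)[CH2:6]1`. In both transition states the aldehyde carbonyl group is s-cis to the reacting C6-C4 double bond, and in each the reacting atoms form a ring of six atoms.

The forecaster reasoned that with two groups on C4 no orientation would keep both of them out of the way. It thought that the small bridging oxygen would penalise neither orientation strongly. It judged that any overlap between the aldehyde and the ring would be weak. The forecaster expected that the two barriers would come out about the same.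

Barriers are counted from the separated molecules; unless something else is named they are given in electronic energy, in the gas phase, at ωB97M-V/def2-TZVP//B3LYP-D3(BJ)/def2-SVP. Now the two barriers. The blind forecast that the two barriers would come out about the same holds: the barrier in electronic energy above the separated molecules at ωB97M-V/def2-TZVP//B3LYP-D3(BJ)/def2-SVP in the gas phase on the exo path, 22.5 kcal/mol, and that on the endo path, 21.6 kcal/mol, are about the same. Put as a gap, the barrier in electronic energy above the separated molecules at ωB97M-V/def2-TZVP//B3LYP-D3(BJ)/def2-SVP in the gas phase of the endo path and that of the exo path lie 0.9 kcal/mol apart, which counts as about the same. The endo path and the exo path lie too close to name a winner.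

The next question is what the two transition states look like. For that, by bond order is meant the Wiberg bond order in the IAO basis, by charge the IAO charge, at B3LYP-D3(BJ)/def2-SVP. Which of the two new bonds has come further on each path? Start with endo: C5-C6 is further along than C2-C4 at the endo transition state. Then the exo path: at the exo transition state, C2-C4 is less advanced than C5-C6.

How evenly do the two bonds form on each path? Each transition state carries a synchronicity in the calculation: the synchronicity at the endo transition state, 0.52, is smaller than that at the exo transition state, 0.58. And where on the way from reactants to product does each transition state stand? Here, the transition state is central in both paths.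

What about the overall progress of the two new bonds, and the charges on the four carbons that form them? The two paths are about the same in the mean share of their change in bond order that the two forming bonds have made, the charge on C5, the charge on C2, the charge on C6 and the charge on C4, all at the transition state.

Each path ends at its own product, `C[C@]1(C=O)C[C@H]2C=C[C@@H]1O2` for endo and `C[C@]1(C=O)C[C@@H]2C=C[C@H]1O2` for exo. Now the energy of those two products. The reaction energy in electronic energy between the separate, relaxed molecules of the two sides at ωB97M-V/def2-TZVP//B3LYP-D3(BJ)/def2-SVP in the gas phase on the exo path, -9.9 kcal/mol, and that on the endo path, -9.4 kcal/mol, are about the same.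

One question remains: how do the two barriers look at the level that supplied the geometries? Here, the barrier in electronic energy above the separated molecules at B3LYP-D3(BJ)/def2-SVP in the gas phase on the endo path, 15.8 kcal/mol, is lower than that on the exo path, 17.4 kcal/mol.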